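Take a look at the drawing with me: `C[CH:1]=[N+:3]=[N-:5].C[C:7]#[C:6]CO>>C[C@@H:1]1[N:3]=[N:5][C:6](CO)=[C:7]1C`. What sits on the reacting atoms? C1 carries a methyl group and one hydrogen, and it is bonded to N3, which is bonded in turn to the end nitrogen N5. On the other molecule, C7 carries a methyl group, C6 carries a hydroxymethyl group, and a triple bond joins the two. As drawn, from left to right, this step is a 1,3-dipolar cycloaddition of a diazo compound to an alkyne. Which bonds change? You can read that off the structures: C1-C7 forms and N5-C6 forms. A ring of five atoms closes, made of C1, N3, N5, C6 and C7. C1-N3 drops to a single bond, and C7-C6 drops from a triple to a double bond.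

How high should the climb be? The forecaster judged the diazo partner to be moderately nucleophilic. It reasoned that the groups on the alkyne were weak donors or roughly neutral, and it expected no low-lying acceptor orbital to pull the barrier down. It thought that the distortion of an alkyne would cost extra. And the energy of the whole step? The forecaster reasoned that diazo compounds were high-energy species. It expected the conversion of the triple bond and the diazo unit into the ring to be strongly exothermic.

Let us open the calculation. Here the level is ωB97M-V/def2-TZVP//B3LYP-D3(BJ)/def2-SVP in the gas phase, energies are told in electronic energy and a barrier is measured from the separated molecules, save where something else is named. For this saddle point the calculation gives a barrier that comes to 15.2 kcal/mol in electronic energy above the separated molecules at ωB97M-V/def2-TZVP//B3LYP-D3(BJ)/def2-SVP in the gas phase. The blind forecast of 18.0 kcal/mol for the barrier in electronic energy above the separated molecules at ωB97M-V/def2-TZVP//B3LYP-D3(BJ)/def2-SVP in the gas phase was 2.8 kcal/mol too high.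

Where else can you start the count? Counting again, you arrive at a barrier that comes to 20.3 kcal/mol in electronic energy above the complex of the two partners at ωB97M-V/def2-TZVP//B3LYP-D3(BJ)/def2-SVP in the gas phase. How far apart do the two zeros lie? Counted from the complex of the two partners the barrier in electronic energy at B3LYP-D3(BJ)/def2-SVP in the gas phase is 7.8 kcal/mol higher than counted from the separated molecules. One caution: in a basis of this size each partner borrows the other's basis functions once the two are close, which lowers the complex and the transition state by a few kcal/mol against the separated molecules (basis-set superposition).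

Now keep the geometries and change the method. On the geometries optimised at B3LYP-D3(BJ)/def2-SVP, the saddle point's and those of the minima on both sides, the barrier in electronic energy above the separated molecules in the gas phase comes to 11.3 kcal/mol at B3LYP-D3(BJ)/def2-SVP, 14.5 kcal/mol at M06-2X/6-311+G(d,p), 13.1 kcal/mol at PBE0-D3(BJ)/def2-TZVP, 14.5 kcal/mol at ωB97X-D/def2-SVP and 15.2 kcal/mol at ωB97M-V/def2-TZVP. What does each swap do? In electronic energy in the gas phase, the change from B3LYP-D3(BJ)/def2-SVP to M06-2X/6-311+G(d,p)//B3LYP-D3(BJ)/def2-SVP raises the barrier, counted from the separated molecules, by 3.2 kcal/mol. Next, in electronic energy in the gas phase, the change from B3LYP-D3(BJ)/def2-SVP to PBE0-D3(BJ)/def2-TZVP//B3LYP-D3(BJ)/def2-SVP raises the barrier, counted from the separated molecules, by 1.8 kcal/mol. Then, in electronic energy in the gas phase, the change from B3LYP-D3(BJ)/def2-SVP to ωB97X-D/def2-SVP//B3LYP-D3(BJ)/def2-SVP raises the barrier, counted from the separated molecules, by 3.2 kcal/mol.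

Where does the step lead you? The path ends with a -54.7 kcal/mol reaction energy in electronic energy between the minima at the two ends of the path at ωB97M-V/def2-TZVP//B3LYP-D3(BJ)/def2-SVP in the gas phase. The path also shows a -49.3 kcal/mol reaction energy in electronic energy between the minima at the two ends of the path at B3LYP-D3(BJ)/def2-SVP in the gas phase. The two sides show a -59.7 kcal/mol reaction energy in electronic energy between the separate, relaxed molecules of the two sides at ωB97M-V/def2-TZVP//B3LYP-D3(BJ)/def2-SVP in the gas phase. The blind forecast of -50.0 kcal/mol for the reaction energy in electronic energy between the separate, relaxed molecules of the two sides at ωB97M-V/def2-TZVP//B3LYP-D3(BJ)/def2-SVP in the gas phase was 9.7 kcal/mol too high.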